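To get from left to right in `C/[N+:2]([CH2-:1])=[CH:3]/[C:8](C)=O.c1ccc([C:7]#[CH:4])nc1>>C[N:2]1[CH2:1][CH:4]=[C:7](c2ccccn2)[C@H:3]1[C:8](C)=O` you have to make two bonds, C3-C7 and C1-C4, and you break none. Now read the atoms one by one. On the molecule at the left, C1 is a methylene end with a formal negative charge. N2 carries the formal positive charge and a methyl group. C3 is doubly bonded to N2, has one hydrogen and holds an acetyl group through C8, the carbonyl carbon. You can treat C1, N2 and C3 as a unit of three atoms with C1 and C3 at its two ends.

On the alkyne, C4 is the terminal carbon with its one hydrogen, and C7 carries the pyridine ring, attached through the carbon next to the ring nitrogen. C7-C4 is drawn triple on the left of the arrow and double on the right, while N2-C3 goes from double to single. Each end of the three-atom unit meets one alkyne carbon: C1 meets C4, and C3 meets C7.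

The product holds a new five-membered ring with one nitrogen in it. Walk round that ring and you pass N2, C1, C4, C7 and C3 in turn, with the acetyl group on C3, the pyridine ring on C7 and the methyl group still on N2.

The step drawn here, read from left to right, is a 1,3-dipolar cycloaddition of an azomethine ylide to an alkyne.

Before you follow the path, take the terms we will use. Energies are given in electronic energy at B3LYP-D3(BJ)/def2-SVP in the gas phase, unless something else is named, and a barrier is counted from the complex of the two partners. The bond orders are of Wiberg's kind, in the IAO basis and the charges are IAO charges. The path runs in one stage.

Where on the way does the transition state lie? The transition state lies at 23% of the stretch of the path in which the bonds change. How high is it? The calculation has a barrier of 7.5 kcal/mol in electronic energy above the complex of the two partners at B3LYP-D3(BJ)/def2-SVP in the gas phase, beside a barrier of 9.8 kcal/mol in electronic energy above the complex of the two partners at ωB97M-V/def2-TZVP//B3LYP-D3(BJ)/def2-SVP in the gas phase. Which of the two new bonds has come further at that point? C1-C4 is further along than C3-C7 at the transition state. And how far have the bond changes come there? Judged by how far the bond changes have come at the transition state, 21% on average (under 40% early, over 60% late), the transition state is early; the per cent of the stretch says where it lies on the way, which is another measure.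

Now keep your eye on C1-C4 and C3-C7 as you move along. At 50% of the stretch of the path in which the bonds change the electronic energy at B3LYP-D3(BJ)/def2-SVP in the gas phase is 4.8 kcal/mol below the complex of the two partners, with C3-C7 at 2.48 Å (bond order 0.32), C1-C4 at 1.71 Å (0.82). Stay with the atoms C3 and C7 for the next stop: at 99% of that stretch the energy is -43.7 kcal/mol, with C3-C7 at 1.59 Å (bond order 0.91), C1-C4 at 1.53 Å (1.00).

The point at 99% of that stretch is not the path's end: its energy stands 15.8 kcal/mol above the minimum at the product end of the path. The step has a reaction energy in electronic energy between the minima at the two ends of the path at B3LYP-D3(BJ)/def2-SVP in the gas phase that comes to -59.5 kcal/mol.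

Do C1-C4 and C3-C7 change together or one after the other? Along the path C1-C4 changes before C3-C7. You can put marks on that: C1-C4 is half changed at 33% of the stretch of the path in which the bonds change, and C3-C7 is half changed at 67% of that stretch.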